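The bonds to make and break, by atom label, come from this reaction: `C[C:5](/[CH:1]=[C:9](/c1ccc([N+](=O)[O-])cc1)[CH:4]=[CH2:8])=[C:3]=O>>C[C:5]1=[CH:1][C:9](c2ccc([N+](=O)[O-])cc2)=[CH:4][CH2:8][C:3]1=O`. As drawn, from left to right, this step is a six-electron ring closure of a dienylketene to a cyclohexa-2,4-dienone. C3-C8 forms, and it is the one new link between atoms on the product side; no pair of bonded atoms comes apart. The left side is an open chain. At one end stands C3, the central carbon of a ketene, with a double bond to oxygen and a double bond to C5. C5 carries a methyl group and a single bond to C1. C1 carries one hydrogen and a double bond to C9. C9 carries a benzene ring with a nitro group para to the point of attachment, and a single bond to C4. C4 carries one hydrogen and a double bond to C8, and C8 is a methylene end with two hydrogens. The right side is a six-membered carbon ring with a ketone in it. C3 is the ketone carbon, bonded to oxygen, to C5 and to C8. C3-C5 drops to a single bond. C5-C1 rises to a double bond. C1-C9 drops to a single bond. C9-C4 rises to a double bond. C4-C8 drops to a single bond. In the ring, C5 bears the methyl group next to the ketone carbon, C9 bears the nitrophenyl ring, and C1 and C4 are alkene carbons with one hydrogen each. The geometries come from B3LYP-D3(BJ)/def2-SVP and stay the same at both levels; by reaction energy is meant the difference between the minima at the two ends of the path; all energies are electronic energies in the gas phase. From M06-2X/def2-TZVP to ωB97M-V/def2-TZVP this step's reaction energy goes from -30.8 kcal/mol to -33.0 kcal/mol; the shift is -2.2 kcal/mol. Among the 67 steps counted for this class, the median shift is -2.0 kcal/mol and eight of ten fall between -2.4 kcal/mol and -1.8 kcal/mol; among those counted, this step lies inside that span. As to a further step of the class, its reaction energy at M06-2X/def2-TZVP less 2.0 kcal/mol stands for the one at ωB97M-V/def2-TZVP, give or take 0.4 kcal/mol, that span's farthest reach from its median; what the margin covers is the shift's spread among the counted steps, not the error of either level. For this step the rule yields -30.8 kcal/mol less 2.0 kcal/mol, that is -32.8 kcal/mol; the calculation at ωB97M-V/def2-TZVP has -33.0 kcal/mol; the difference, 0.2 kcal/mol, is inside the margin.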